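Notes for later. The forecaster could see the drawn structures and the two bonds that change, and it could see no number from the calculation.

Here is the step as drawn: `c1([nH]c(=O)on1)-c1nnn(C2CC[N:7](CC2)CC)c1.[CH3:4][Br:6]>>CC[N@+:7]1([CH3:4])CC[C@H](n2cc(-c3noc(=O)[nH]3)nn2)CC1.[Br-:6]`.

The step is an SN2 attack on an alkyl halide by a tertiary amine.

Reading the drawing: the substrate has a six-membered saturated ring with one nitrogen. That nitrogen is N7, and it carries an ethyl group. The ring also bears a triazole, linked in turn to an oxadiazolone ring. The bromomethane is a single methyl carbon, C4, bonded to Br6. N7-C4 forms and C4-Br6 breaks. Two neutral reactants give two charged products: an ammonium cation with four carbons on N7, and bromide.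

The forecaster reasoned that N7 would attack C4 from behind and push bromide out in a single act. The forecaster expected the charge separation to be poorly stabilised, and it reasoned that this would raise the barrier. It judged that a basic ring nitrogen and a good leaving group would bring the barrier down. It thought the methyl carbon would be easy to reach. It assumed the two remote rings would only slightly weaken N7 as a nucleophile. For the transition state the forecaster pictured a carbon-bromine bond stretched well beyond its normal length. It expected N7-C4 to be clearly longer than a finished ammonium bond.

Now the calculation. The source of both energies and geometries is the neural network potential OrbMol v2. One convention for the energies: barriers start from the two partners' complex, as gas-phase electronic energy, save where noted.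

How large is the barrier? The computation shows a 28.1 kcal/mol barrier. The blind forecast of 18.0 kcal/mol for the barrier lies 10.1 kcal/mol under the calculated value. The path was traced from a single starting conformer.

Next comes the geometry of the saddle point. For the attack itself, the computed structure shows an angle N7-C4-Br6 of 179° at the saddle. GFN2-xTB supplied both the charges and the Wiberg bond orders. The two changing bonds carry a bond order of 0.39 for N7-C4 at the transition state and a bond order of 0.56 for C4-Br6.

The bond to bromine comes out with a C4-Br6 distance of 1.94 Å in the path's first minimum and then C4-Br6 measuring 2.48 Å in the transition state. The guess of 2.45 Å for C4-Br6 is 0.03 Å shorter than the calculated value.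

On the nitrogen side, the computed structures have an N7-C4 separation of 1.50 Å at the path's product end and N7-C4 measuring 1.92 Å at the transition state. The forecast of 2.08 Å for N7-C4 is 0.16 Å longer than the calculated value. The potential aims to copy ωB97M-V/def2-TZVPD.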